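`COC(=O)O[C:1]1=[C:3](C#N)[C@@H:6]2O[C@H:2]1[CH:8]=[CH:7]2`

Which bonds among C1, C2, C3, C6, C7 and C8 have to be made, and which broken, in `COC(=O)O[C:1]1=[C:3](C#N)[C@@H:6]2O[C@H:2]1[CH:8]=[CH:7]2>>COC(=O)O[c:1]1[c:3](C#N)[cH:6]o[cH:2]1.[CH:7]#[CH:8]`?

As drawn, from left to right, this step is a retro-Diels-Alder loss of an alkyne from a 7-oxanorbornadiene to a furan.

Two bonds break, C6-C7 and C2-C8. No pair of atoms that stands unbonded on the left is bonded on the right.

What are the molecules on the two sides? The left side holds one bicyclic molecule: a six-membered carbon ring of C1, C3, C6, C7, C8 and C2, spanned from C6 to C2 by a bridging oxygen. Its two carbon-carbon double bonds are C3-C1 and C8-C7. The right side holds two molecules. One is the furan, whose five-membered ring consists of that oxygen with C2, C1, C3 and C6. The other is ethyne, made of C7 and C8.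

Which bonds change their order as drawn? Each of C6-C3 and C1-C2 rises to a double bond. C3-C1 drops to a single bond. C8-C7 rises to a triple bond.

What sits at the reacting atoms? C1 carries the methyl carbonate group through an oxygen atom, and C3 carries the cyano group. C2, C6, C7 and C8 each carry one hydrogen.

In this class one molecule becomes two; a single level serves throughout, B3LYP-D3(BJ)/def2-SVP in the gas phase, for geometries and harmonic frequencies too; both reaction energies are taken between the separate, relaxed molecules of the two sides, the reactant side's energy being taken off the product side's. This step's reaction energy: 19.4 kcal/mol in electronic energy, 15.0 kcal/mol with zero-point energy; the correction is -4.4 kcal/mol. Every vibration keeps some energy even at absolute zero, its zero-point energy; two molecules made from one have fewer vibrations together than the one had. Over 8,144 computed steps of every class in which one molecule becomes two (up to 24 non-hydrogen atoms), the middle one of the corrections is -3.8 kcal/mol; four in five stay between -5.0 kcal/mol and -2.4 kcal/mol; where no class is known, take 3.8 kcal/mol off the electronic reaction energy and keep a margin of 1.4 kcal/mol. For the 242 steps counted in this class alone the correction has a median of -3.8 kcal/mol and spans -4.4 kcal/mol to -3.0 kcal/mol in four cases of five; this step's own correction lies at the lower end of that range. For a further step of the class: take 3.8 kcal/mol off its electronic reaction energy to obtain the one with zero-point energy; margin 0.8 kcal/mol (how far that range reaches from its median); the two margins come from how far the corrections scatter; the error of the level itself is in neither. For this step the coarser estimate is 15.6 kcal/mol, the computed value 15.0 kcal/mol: 0.6 kcal/mol away, inside the coarser rule's margin of 1.4 kcal/mol. Worked with the class's median, 19.4 kcal/mol less 3.8 kcal/mol comes to 15.6 kcal/mol, 0.6 kcal/mol from the computed 15.0 kcal/mol, inside the class's margin of 0.8 kcal/mol; the two estimates are equally close.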